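In `CCOc1cccc[c:6]1[O:5][C:3](C)=[S:8]>>CCOc1cccc[c:6]1[S:8][C:3](C)=[O:5]`, C6-S8 has to be made and C6-O5 has to be broken. As drawn, from left to right, this step is a 1,3 shift of an aryl group from oxygen to sulfur in O-aryl thiono compounds. The reactant is a single molecule, a benzene ring carrying two oxygen substituents on neighbouring carbons. One of these is an ethoxy group. The other is O5, which stands on the ring carbon C6 and joins it to C3. C3 has three partners: O5 by a single bond, S8 by a double bond, and a methyl group. The ring carbon C6 has the ethoxy-bearing carbon as one of its ring neighbours and carries no hydrogen. S8 is bonded to C3 alone and is the end of the chain that starts at C6. At C3, O5-C3 rises to a double bond and C3-S8 drops to a single bond. The product is a thioester, an isomer of the reactant, in which S8 links the ring carbon C6 to C3, and C3 now bears O5 as a carbonyl oxygen. Electronic energies in the gas phase, barriers from the reactant at its lowest located minimum; both levels on geometries from B3LYP-D3(BJ)/def2-SVP. The barrier of this step: 49.1 kcal/mol at M06-2X/def2-TZVP; 46.2 kcal/mol at ωB97M-V/def2-TZVP; the move, -2.9 kcal/mol. Computed alike, 253 steps of its class show a median move of -2.6 kcal/mol; eight of ten of those steps lie between -2.8 kcal/mol and -2.4 kcal/mol: this step lies under the lower end of that span. On a next step computed alike the M06-2X/def2-TZVP barrier and the class's median together estimate the barrier that ωB97M-V/def2-TZVP would give, allowance 0.2 kcal/mol: eight of ten or more of the counted steps lay inside. Left as they are, this step's two barriers are 2.9 kcal/mol apart; with the median added the sum reads 46.5 kcal/mol and misses by 0.3 kcal/mol: outside the allowance. This step is one of the 253 steps counted.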